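The forecaster in this case saw the two ends of the step, the bonds that change, the level and the medium, and it saw no number from the calculation. It could see no energy, no length at the saddle point and no charge. The step as drawn is `c1cc(C2OCCO2)[n:9][c:2]([N:6]=[N+:8]=[N-:3])c1>>c1cc(C2OCCO2)[n:9]2[n:3][n:8][n:6][c:2]2c1`. The step drawn here, read from left to right, is an azide-tetrazole ring closure.

The drawing itself settles a few matters. In the left-hand structure N9 is the ring nitrogen of a pyridine. C2, its neighbour, bears the azide chain N6, N8, N3, and the other carbon beside N9 bears a dioxolane acetal. N3 and N9 are joined in that structure through N8, N6 and C2. On the right N3 is bonded to N9, and N9-N3 is the one new bond. The right-hand molecule has a five-membered ring fused to a six-membered ring. Nothing in the drawing says how high the barrier stands or where along the path the saddle point falls, and any statement on those matters has to begin as an estimate.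

The estimate started from the shape of the chain. The forecaster reasoned that the azide must first curl toward N9. It mistakenly expected repulsion between the lone pairs of N6 and N9 to favour the conformer pointing away, when that repulsion in fact favours the one pointing toward N9, and from this mistaken premise it argued that part of the barrier would go into that rotation. The acetal group was thought to be weakly electron-withdrawing. That group should slightly lower the basicity of N9 and mildly disfavour the attack. The forecaster pictured the group on the far side of N9 from the incoming N3, and it expected little hindrance from it. It judged the net effect of the substituent to be small. A barrier typical of unsubstituted azidopyridines should then remain.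

For the new bond, the forecaster reasoned that N9 and N3 were already held close by the geometry of the chain. It expected the saddle point to be reached with that distance still clearly open and the azide only partly bent. The forecaster concluded that the transition state should be central, resembling neither end.

Three questions remain for the calculation: how high the barrier stands, how long the new bond is at the saddle point, and where that saddle point lies between the two ends. The path itself comes first: the path has a single stage, and its saddle point carries a single imaginary frequency of 272i cm-1.

Energies need a convention, and here energies are given in free energy (harmonic, 1 atm) at ωB97X-D/def2-TZVP//B3LYP-D3(BJ)/def2-SVP in the gas phase, unless something else is named, and a barrier is counted from the reactant at its lowest located minimum. For the step as a whole the calculation gives a reaction energy of -0.1 kcal/mol in free energy (harmonic, 1 atm) between the separate, relaxed molecules of the two sides at ωB97X-D/def2-TZVP//B3LYP-D3(BJ)/def2-SVP in the gas phase. The height of the barrier is the next quantity to ask about. Keeping the structures of the saddle point and of the minima on both sides as B3LYP-D3(BJ)/def2-SVP gave them, the barrier in free energy (harmonic, 1 atm) above the reactant at its lowest located minimum in the gas phase is 21.6 kcal/mol at B3LYP-D3(BJ)/def2-SVP, 24.5 kcal/mol at M06-2X/def2-TZVP, 20.8 kcal/mol at PBE0-D3(BJ)/def2-TZVP, 21.0 kcal/mol at ωB97M-V/def2-TZVP and 22.7 kcal/mol at ωB97X-D/def2-TZVP. The blind forecast of 22.0 kcal/mol for the barrier in free energy (harmonic, 1 atm) above the reactant at its lowest located minimum at ωB97X-D/def2-TZVP//B3LYP-D3(BJ)/def2-SVP in the gas phase came out 0.7 kcal/mol too low, which counts as a hit.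

The medium was varied as well, with two continuum descriptions of each solvent. Going from the gas phase to a conductor-like polarizable continuum model of toluene at B3LYP-D3(BJ)/def2-SVP, in electronic energy, moves the barrier, counted from the reactant at its lowest located minimum, by 0.6 kcal/mol, which counts as about the same. Going from the gas phase to the SMD (solvation model based on density) continuum model of toluene at B3LYP-D3(BJ)/def2-SVP, in electronic energy, lowers the barrier, counted from the reactant at its lowest located minimum, by 1.2 kcal/mol. Going from the gas phase to a conductor-like polarizable continuum model of acetonitrile at B3LYP-D3(BJ)/def2-SVP, in electronic energy, lowers the barrier, counted from the reactant at its lowest located minimum, by 1.2 kcal/mol. Going from the gas phase to the SMD (solvation model based on density) continuum model of acetonitrile at B3LYP-D3(BJ)/def2-SVP, in electronic energy, lowers the barrier, counted from the reactant at its lowest located minimum, by 2.0 kcal/mol.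

The geometry comes next. The ring bond in the finished molecule stands as N9-N3 at 1.35 Å at the product end of the path, and the saddle point has N9-N3 at 1.99 Å at the transition state. The forecast of 2.05 Å for N9-N3 came out 0.06 Å too long, which counts as a hit.

The electronic description of the same point needs its own convention: the charges are IAO charges and the bond orders are of Wiberg's kind, in the IAO basis, at B3LYP-D3(BJ)/def2-SVP. The calculation shows a bond order of 0.45 for N9-N3 at the transition state, a bond order of 1.17 for C2-N6 and a bond order of 2.08 for N8-N3. The two atoms of the new bond can also be followed along the path. The reactant has N9 with a charge of -0.33 e at the reactant end of the path, and the saddle point has N9 with a charge of -0.18 e at the transition state. The reactant likewise has N3 with a charge of -0.14 e at the reactant end of the path, and the saddle point has N3 with a charge of -0.09 e at the transition state. N9-N3 stands at 37% of its change in bond order. On the position of the saddle point along the path, the blind forecast that the transition state would be central does not hold: this is an early transition state.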